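`[O:5]=[C:1]([NH:2][c:4]1c(ccc(c1)Nc1nc2n(ncc2C#N)c(NC2COC2)c1)Cl)[CH3:6]`

Beside the bond C1-N2 stand four neighbours: on C1 the carbonyl oxygen O5 and the methyl carbon C6, on N2 the hydrogen H2 and the ring carbon C4, all in this molecule, `[O:5]=[C:1]([NH:2][c:4]1c(ccc(c1)Nc1nc2n(ncc2C#N)c(NC2COC2)c1)Cl)[CH3:6]`. C4 belongs to a benzene ring whose adjacent carbon holds a chlorine, and that ring reaches through an amine nitrogen to a fused pair of rings carrying a cyano group and an oxetanyl amine. No bond forms or breaks: this is a turn around the carbon-nitrogen bond of an N-aryl amide. Picture the acetyl group swinging about that bond, with O5 and C6 sweeping past H2 and C4. Both energies and geometries rest on a neural network potential named OrbMol v2. The drawing leaves several things open, and you can put them as questions before you read any geometry. Which neighbour lies beside O5 at each end of the path? The side of O5 is held by C4 in the form it leaves and by H2 in the form it reaches. Follow that exchange through the angles that start at O5 and pass along C1 and N2. In the form it leaves the dihedral angle O5-C1-N2-C4 is about 5°, at the saddle point -67°, in the form it reaches about 180°. The dihedral angle O5-C1-N2-H2 goes from about 170° through 64° at the saddle point to about 10°. Where do the neighbours stand halfway round? At the transition state C4 and H2 straddle the carbonyl plane and lean toward O5. Does the bond itself stretch? C1-N2 is 1.45 Å at the transition state, against 1.37 Å in the form it leaves and 1.38 Å in the form it reaches. Does N2 hold its shape? The sum of the three bond angles at N2 reads about 340° in the transition structure, against 358° in the form it leaves and 359° in the form it reaches. What about the bonds on C1? C1-O5 measures 1.20 Å in the transition structure, against 1.22 Å in the form it leaves and 1.21 Å in the form it reaches. C1-C6 moves from 1.51 Å through 1.50 Å at the transition state to 1.51 Å. Does the aryl group stay still while the acetyl group swings? The group joined through N2-C4 turns as well. OrbMol v2 imitates ωB97M-V/def2-TZVPD. What does the whole turn cost you? The zero is the starting minimum, in gas-phase electronic energy. You pay a 16.5 kcal/mol barrier. The path was traced from one starting conformer. The step ends 7.8 kcal/mol above its start. From there you face a return barrier of 8.7 kcal/mol. One last remark concerns the route you have just walked. Only one of the two ways over the top was followed.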